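The ring of the beta-lactam `C[N:1]1[C:9](=O)[C@H:3](C)[C@H:4]1C` holds four atoms: N1, C9, C3 and C4. N1 carries a methyl group and is bonded to the carbonyl carbon C9, so the ring nitrogen is an amide nitrogen. C3, next to the carbonyl carbon, carries a methyl group and a hydrogen; C4, next to N1, likewise carries a methyl group and a hydrogen. Both C3 and C4 are stereocentres as drawn. The step is the ring cleavage `C[N:1]1[C:9](=O)[C@H:3](C)[C@H:4]1C>>C/[N:1]=[CH:4]\C.C[CH:3]=[C:9]=O`. Steps of two public data sets, computed anew, with the same pattern of forming, breaking and order-changing bonds between the same elements make up its class. One molecule gives two, and every atom of the lactam is found again in the two products. Two ring bonds break: C4-C3, which joins the two methyl-bearing carbons, and N1-C9, the amide bond. These two bonds share no atom. The other two ring bonds persist, and in the same step C3-C9 rises to a double bond and C4-N1 rises to a double bond. At the saddle point the reacting atoms form a ring of four atoms. No bond to hydrogen forms or breaks, and each methyl group stays on its atom. The fragment holding N1 and C4 is the imine `C/[CH:4]=[N:1]\C`, with its new double bond between C4 and N1. The fragment holding C3 and C9 is the methylketene `C[CH:3]=[C:9]=O`, with its new double bond between C3 and C9. C9 keeps the carbonyl oxygen; it is bonded to three atoms in the lactam and to two in the ketene. Barriers from the minimum at the reactant end of the path, in electronic energy, in the gas phase, on geometries optimised at B3LYP-D3(BJ)/def2-SVP. At B3LYP/def2-SVP this step's barrier is 69.4 kcal/mol, at B3LYP-D3(BJ)/def2-SVP 68.3 kcal/mol: a move by -1.1 kcal/mol. That move has a median of -0.5 kcal/mol in its class (85 steps computed alike) and runs from -0.8 kcal/mol to +0.1 kcal/mol in eight of ten: this step lies under the lower end of that span. A small median move, -0.5 kcal/mol: what counts on a next step of this class computed alike is the allowance, 0.6 kcal/mol around the barrier at B3LYP/def2-SVP with the median added: it held in eight of ten or more of these steps. This step's own sum, 68.9 kcal/mol, misses its barrier at B3LYP-D3(BJ)/def2-SVP by 0.6 kcal/mol: within the allowance; that allowance is the span's longer side: a step can lie beyond the nearer end of the span and within the allowance; without the median added the miss is 1.1 kcal/mol; this step is itself among the 85 steps counted.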